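On the board we have `C[C:8]#[N+:4][CH2-:9].C/[N:7]=[CH:1]/CC(F)F>>C[C:8]1=[N:4][CH2:9][N:7](C)[C@@H:1]1CC(F)F`. On the left, C8 carries a methyl group, N4 stands between C8 and C9 with a formal positive charge, and C9 is a methylene end with a formal negative charge. In the other molecule, N7 carries a methyl group, while C1 carries one hydrogen and a difluoroethyl group.

As drawn, from left to right, this step is a 1,3-dipolar cycloaddition of a nitrile ylide to an imine.

Partner A is `[CH2-:9][N+:4]#[C:8]C`, which bears N4, C8 and C9, and partner B is `C/[N:7]=[CH:1]/CC(F)F`, which bears C1 and N7.

Two bonds form, C8-C1 and C9-N7, while C1-N7 drops to a single bond and C8-N4 drops from a triple to a double bond. That leaves us with some open questions. How long are the new bonds at the saddle point? Which partner gives electrons to the other? What does it cost to bend each partner into shape, how high is the climb, and where does the step end?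

We begin with the shape of the path: the path runs in one stage, and the saddle point is early. The optimised structure has C8-C1 at 2.23 Å and C9-N7 at 2.45 Å at the transition state. Beside these we can set C8-C1 at 1.53 Å at the product end of the path and C9-N7 at 1.47 Å.

To follow the bonding we need a scale: the charges are IAO charges and the bond orders are of Wiberg's kind, in the IAO basis, at B3LYP-D3(BJ)/def2-SVP. The new bonds stand at a C8-C1 bond order of 0.31 at the transition state and a C9-N7 bond order of 0.22. Of the bonds present from the outset, the structure shows a C1-N7 bond order of 1.63 and a C9-N4 bond order of 1.51. The two forming bonds have made 27% of their change in bond order on average. The structure also has a synchronicity of 0.82 at the transition state.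

Which partner gives electrons? Partner A has given up 0.20 e of charge at the transition state, and partner B has taken up 0.20 e of charge at the transition state. On the orbital side, the gap from the HOMO of partner B to the LUMO of partner A at B3LYP-D3(BJ)/def2-SVP, 7.0 eV, is larger than the gap from the HOMO of partner A to the LUMO of partner B at B3LYP-D3(BJ)/def2-SVP, 5.0 eV.

Now we turn to energies: barriers are counted from the separated molecules; unless something else is named they are given in electronic energy, in the gas phase, at ωB97M-V/def2-TZVP//B3LYP-D3(BJ)/def2-SVP. What does the bending cost? The electronic distortion energy of partner A at B3LYP-D3(BJ)/def2-SVP in the gas phase, 11.7 kcal/mol, is larger than that of partner B, 7.7 kcal/mol. Against that, the calculation finds an electronic interaction energy of -19.4 kcal/mol between the two distorted partners at the transition state at B3LYP-D3(BJ)/def2-SVP in the gas phase.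

How high is the climb? The calculation gives a barrier of 3.7 kcal/mol in electronic energy above the separated molecules at ωB97M-V/def2-TZVP//B3LYP-D3(BJ)/def2-SVP in the gas phase.

And where does the step end? It ends with a -69.2 kcal/mol reaction energy in electronic energy between the separate, relaxed molecules of the two sides at ωB97M-V/def2-TZVP//B3LYP-D3(BJ)/def2-SVP in the gas phase.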